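`c12sc(-c3[c:3]([c:10]([cH:4]cc3)-[c:8]3[cH:2]ccc4[c:9]3[cH:7]nn4C)[CH3:5])nc1CCNC2`

I start with the rings. A six-membered aromatic ring is fused to a five-membered ring holding adjacent nitrogens, and a methyl group sits on the nitrogen nearer the fusion. From C8 of this fused system, a single bond runs to C10 of a benzene ring. The carbon beside C3 on that benzene ring carries a further five-membered ring with sulfur and nitrogen, and that ring is fused to a six-membered ring with an amine nitrogen. I draw it: `c12sc(-c3[c:3]([c:10]([cH:4]cc3)-[c:8]3[cH:2]ccc4[c:9]3[cH:7]nn4C)[CH3:5])nc1CCNC2`.

Both geometries and energies were taken from the neural network potential OrbMol v2. The moving part is C10-C8, and I follow the rings on either side of it. What happens here is the passage of two linked aromatic rings through one plane. I check the neighbours first. Next to the axis, C3 bears a methyl group, C4 bears a hydrogen, C9 belongs to a fused ring and C2 bears a hydrogen. The named hydrogens help me: H5 belongs to the methyl group, H2 to C2, and H4 to C4. H7 stands on the carbon after C9 in the five-membered ring. In the flat form C3 lines up with C2, and C4 with C9.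

Now I have questions. How far from one plane do the rings rest? Which edge meets the tighter contact during the passage? Does the bond between the rings stretch? What does the passage cost? Does either minimum lie lower?

I take the shape first. The angle between the two ring planes is about 65° at the start, 2° at the saddle and about 60° at the end. The torsion angle C3-C10-C8-C9 measures 176° at the transition state. Next I look along both edges. On the edge where C3 faces C2, the closest contact at the saddle point is H5···H2 at 1.89 Å. Where C4 passes C9, the nearest approach is H4···H7 at 1.75 Å. Then I check the framework around the axis. The angle C10-C8-C2 stays at 122° throughout. C10-C8 passes from 1.49 Å through 1.50 Å at the saddle point to 1.49 Å.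

I keep the source of the numbers in view. The potential imitates ωB97M-V/def2-TZVPD. Now I turn to the energies and set my reference. The zero is the first minimum, in gas-phase electronic energy, if nothing else is said. I write down a barrier of 14.7 kcal/mol in electronic energy. One starting conformer lies behind the barrier. With thermal terms included, I get 16.4 kcal/mol as the free energy of activation at 298 K (low modes after Grimme). Then I compare the ends. The end minus the start is 0.4 kcal/mol in electronic energy, too little to call one the lower. In free energy at 298 K the end lies at 0.4 kcal/mol against the start. I mark the limit of this walk. Only this passage was computed, not the one that brings C3 past C9.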